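`C/[N+:3]([O-:2])=[CH:4]/c1ccc(F)cc1.N#C[C:8]#[C:1]C#N>>C[N:3]1[O:2][C:1](C#N)=[C:8](C#N)[C@@H:4]1c1ccc(F)cc1`

`C/[N+:3]([O-:2])=[CH:4]/c1cccc(C#N)c1.N#C[C:8]#[C:1]C#N>>C[N:3]1[O:2][C:1](C#N)=[C:8](C#N)[C@@H:4]1c1cccc(C#N)c1`

The two reactions drawn here belong to one class: read from left to right, each is a 1,3-dipolar cycloaddition of a nitrone to an alkyne.

In the 4-fluorophenyl member and the 3-cyanophenyl member alike, the alkyne partner is one and the same molecule: C8 and C1 are joined by a triple bond, and each of these two carbons carries a cyano group. The nitrone core is also common to both. N3 bears a methyl group and a formal positive charge, O2 is bonded to N3 and bears a formal negative charge, and C4 is double-bonded to N3 and carries one hydrogen and an aryl ring. In each member two bonds form, C4-C8 and O2-C1, and no bond breaks as drawn. C4-N3 drops to a single bond, and C8-C1, a triple bond in the alkyne, is a double bond in the product. The one group that is changed is the aryl ring, which stands directly on C4, an atom that gains a bond. The 4-fluorophenyl member has a fluorine para to the ring carbon bonded to C4, and the 3-cyanophenyl member has a cyano group meta to that ring carbon. Each product is a neutral molecule with a five-membered ring made up of N3, O2, C1, C8 and C4. In that ring C1 and C8 keep their cyano groups, N3 its methyl group, and C4 its hydrogen and aryl ring.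

Gaps of 1.0 kcal/mol or less are left uncalled; no structure is optimised anew in the solvent model: the geometries are the gas-phase ones; either member's barrier starts from the separated molecules; every barrier below is an electronic energy at B3LYP-D3(BJ)/def2-SVP.

For the 4-fluorophenyl member the barrier in the gas phase is 3.4 kcal/mol, for the 3-cyanophenyl member it is 5.1 kcal/mol: the 4-fluorophenyl member has the lower barrier, by 1.7 kcal/mol.

In a conductor-like polarizable continuum model of acetonitrile the calculation gives 2.6 kcal/mol for the 4-fluorophenyl member and 3.6 kcal/mol for the 3-cyanophenyl member: 1.0 kcal/mol apart, and so too close to call.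

Going from the gas phase to the conductor-like model of acetonitrile, the barrier of the 4-fluorophenyl member moves by -0.8 kcal/mol, that of the 3-cyanophenyl member by -1.5 kcal/mol: the gap (the 3-cyanophenyl member's barrier less the 4-fluorophenyl member's) goes from +1.7 kcal/mol to +1.0 kcal/mol and so moves by 0.7 kcal/mol.

Taking the counted pairs of the class together, 266 pairs of 274 reactions, the median size of a barrier's move is 4.0 kcal/mol, that of a gap's move 0.4 kcal/mol; 0.8 kcal/mol or less is the move of eight gaps in ten; counted over the 183 pairs whose gap is called in the gas phase: the same order in the conductor-like model of acetonitrile in 162, the other order in 1, too close to call in 20; this pair is one of those counted.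

For a further pair of this class, the estimate of the gap in the conductor-like model of acetonitrile is the gap in the gas phase, to within 0.8 kcal/mol in eight cases of ten; a barrier by itself moves by 4.0 kcal/mol in the median, at least twice as far as a gap (0.4 kcal/mol); the 0.8 kcal/mol comes from the spread of the gaps' moves and says nothing of the error of the continuum model.

With 0.7 kcal/mol, the move of this pair's gap lies within the allowance of 0.8 kcal/mol; the order of the two is called in the gas phase and too close to call in the conductor-like model of acetonitrile.

How often such an estimate holds was counted on some computed cases of the class; for further cases it may hold less often.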